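In `CC[C:7](CC)=[C:5]=O.[CH:4]#[CH:8]>>CC[C:7]1(CC)[C:5](=O)[CH:4]=[CH:8]1` the bonds to be made are C7-C8 and C5-C4; what gives way are two multiple bonds, C7-C5 and C4-C8, and each of them keeps a bond between its atoms. The step drawn here, read from left to right, is a [2+2] cycloaddition of a ketene with an alkyne to a cyclobutenone. So what do you have on the left of the arrow? Start with the ketene, `CC[C:7](=[C:5]=O)CC`. Its run of two double bonds goes from C7 through C5 to the oxygen. C7 carries two ethyl groups and bears no hydrogen, and C5 has C7 on one side and the oxygen on the other. Now the partner, `[CH:4]#[CH:8]`. It has two carbons, C4 and C8, joined by a triple bond, and each of them carries one hydrogen. The two ends of the alkyne are alike as drawn, and the labels alone tell them apart. Which atom meets which? Read the labels: C7, the carbon with the ethyl groups, takes C8, and C5, the carbon with the oxygen, takes C4. What happens to the old bonds? C7-C5 drops to a single bond, and C4-C8 drops to a double bond. The carbon-oxygen double bond at C5 stands on both sides of the arrow. And what do you get? You get `CC[C:7]1(CC)[CH:8]=[CH:4][C:5]1=O`, whose new feature is a four-membered ring, running C7, C5, C4, C8 and back to C7. C7 is now a ring carbon with its two ethyl groups, C5 is the ring's carbonyl carbon, and C4 and C8 are the two doubly bonded ring carbons, each with its hydrogen. Counted from the separated molecules: electronic energies, gas phase, geometries from B3LYP-D3(BJ)/def2-SVP throughout. The barrier of this step: 24.6 kcal/mol at B3LYP-D3(BJ)/def2-SVP; 32.9 kcal/mol at ωB97M-V/def2-TZVP; the move, +8.3 kcal/mol. Its class, 70 steps computed alike, has a median of +6.7 kcal/mol for that change, with eight of ten from +5.8 kcal/mol to +8.1 kcal/mol: this step lies over the upper end of that span. Add the class's median to a barrier at B3LYP-D3(BJ)/def2-SVP: in eight of ten or more of these steps the sum lay within 1.4 kcal/mol of the barrier at ωB97M-V/def2-TZVP; on a next step of the class allow for as much. For this step the sum is 31.3 kcal/mol and the barrier at ωB97M-V/def2-TZVP 32.9 kcal/mol: 1.6 kcal/mol apart, outside the allowance; without the median added the miss is 8.3 kcal/mol; this step is one of the 70 steps counted.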